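I start with the drawing. `c1nc2[nH]c[cH:4][c:9]2[c:5]([cH:6]1)-[c:3]1[s:7]c(c[c:1]1[Br:2])C(=O)NCCN`, case A. A neural network potential named OrbMol v2 gave the energies and coordinates. I walk in from the free amine end. An ethyl chain leads to an amide nitrogen, and the carbonyl carbon sits on a thiophene ring, at the carbon bonded to S7. One step past S7 I land on C3. From C3 the bond runs to C5, a carbon in the pyridine part of an azaindole. The pyrrole part carries H4 on the carbon beside C9. Next to the axis of case A, S7 is bare, C1 bears a bromine, C6 bears a hydrogen and C9 belongs to a fused ring.

Now the other drawing. `[CH3:11][c:17]1c(C(=O)Nc2ccc3ccccc3n2)n[n:16][n:12]1-[c:14]1[c:13]([Br:15])ccc[cH:18]1`, case B. I walk in from the quinoline. Its amino nitrogen belongs to an amide, and the carbonyl carbon sits on a triazole ring. Round that ring I reach N12, which stands between N16 and C17. From N12 the bond runs to C14 of a benzene ring. H11 is a methyl hydrogen. Of the four atoms beside the axis of case B, C17 bears a methyl group, N16 is bare, C13 bears a bromine and C18 bears a hydrogen.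

I lay the moving parts side by side. Each is a single bond with a bromine among its neighbours. In case A both axis atoms are carbon, and in case B the axis starts at a ring nitrogen. In case A the bromine sits on the thiophene, the same ring as the bare atom. In case B the bromine sits on the benzene ring, across the axis from the bare atom. Each shows a turn about the bond between two aromatic rings, by way of the flat form.

I take case A first. In the flat form of case A C1 lines up with C6, and S7 with C9. The angle between the two ring planes of case A goes from about 50° in the starting form to 0° at the top of the barrier and to about 50° in the final form. The dihedral angle C1-C3-C5-C9 of case A measures 180° at the top of the barrier. I watch each edge as the rings pass. Where C1 of case A passes C6, Br2···H6 closes to 2.48 Å at the top of the barrier. On the edge where S7 of case A faces C9, the closest contact at the top of the barrier is S7···H4 at 2.54 Å. Then I check the axis and its neighbouring angle. The angle C1-C3-C5 of case A goes from 130° in the starting form to 133° at the top of the barrier and to 130° in the final form. C3-C5 of case A moves from 1.47 Å through 1.48 Å at the top of the barrier to 1.47 Å. Now I want the energies. Gas-phase electronic energy is meant, measured from the first minimum. I read a 4.4 kcal/mol barrier for case A. Each barrier comes from one starting conformer only. The end minus the start of case A is 0.1 kcal/mol, too little to call one the lower. The potential approximates ωB97M-V in def2-TZVPD.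

I go through case B in the same order. In the flat form of case B C17 lines up with C18, and N16 with C13. The angle between the two ring planes of case B is about 80° in the starting form, 0° at the top of the barrier and about 80° in the final form. The dihedral angle C17-N12-C14-C13 of case B measures 180° at the top of the barrier. Where C17 of case B passes C18, the nearest approach is H11···H18 at 2.02 Å. Where N16 of case B passes C13, N16···Br15 closes to 2.91 Å at the top of the barrier. The angle N12-C14-C13 of case B is 121° in the starting form, 124° at the top of the barrier and 121° in the final form. N12-C14 of case B reads 1.44 Å at the top of the barrier, against 1.42 Å in the starting form and 1.42 Å in the final form. I note a saddle point 12.9 kcal/mol above the start for case B. The end minus the start of case B comes to 0.1 kcal/mol, and the two count as level. A single saddle point was located for each molecule, and more may exist.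

I set both climbs together. Case A passes over a barrier 8.5 kcal/mol lower than that of case B. I look back along both drawings, from the chain ends to the axes. These molecules differ in more than the groups next to the axis.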